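`O=[CH:2][CH:6](O)[CH:5]=O`

The ring of reacting atoms at the saddle point has four members, H2, C2, C6 and C5, and the reaction is `O=[CH:2][CH:6](O)[CH:5]=O>>O=[CH2:5].O=[C:2]=[CH:6]O`. The class of this step gathers steps that start from one molecule, drawn from two public data sets and recomputed at one level, in each of which, as here, a carbon-hydrogen bond forms, a carbon-carbon bond breaks, a carbon-hydrogen bond breaks and a carbon-carbon single bond becomes a double bond. Of a structure only the changing bonds, and which of them have an atom in common, decide on membership; 10 non-hydrogen atoms is the largest member's size. The reactant is one open chain of three carbons with an aldehyde group at each end and a hydroxyl group on the carbon between them. C2 is the carbon of one aldehyde group: it bears a double bond to oxygen and the hydrogen H2. C5 is the carbon of the second aldehyde group, with its own double bond to oxygen and its own hydrogen. C6 stands between them, bonded to C2, to C5, to the hydroxyl oxygen and to one hydrogen. The C2-H2 bond breaks and the C5-H2 bond forms. The C6-C5 bond breaks, and the chain comes apart into a one-carbon fragment and a two-carbon fragment. The C6-C2 bond rises to a double bond. The one-carbon product is formaldehyde, `[CH2:5]=O`, with C5 now bearing two hydrogens and its oxygen. The two-carbon product is hydroxyketene, `O=[C:2]=[CH:6]O`, with C2 now bearing double bonds to its oxygen and to C6, and C6 bearing the hydroxyl group and one hydrogen. The two barriers told here count from the minimum at the reactant end of the path; in this class one molecule passes through the saddle point; all at B3LYP-D3(BJ)/def2-SVP in the gas phase, the geometries and harmonic frequencies too. Vibrations keep half a quantum each even at absolute zero: the zero-point energy; its change on the way to the saddle point goes into the barrier. For this step the calculation gives 66.6 kcal/mol in electronic energy and 63.6 kcal/mol with zero-point energy: its correction is -3.0 kcal/mol. 270 steps counted for the class: a median correction of -3.7 kcal/mol, four in five between -5.7 kcal/mol and -2.9 kcal/mol; this step's correction lies inside that range. To estimate a further step of this class, take 3.7 kcal/mol off its electronic barrier and expect to be within 2.0 kcal/mol, as for at least four in five counted steps. Here: 66.6 kcal/mol less 3.7 kcal/mol leaves 62.9 kcal/mol, against 63.6 kcal/mol computed: 0.7 kcal/mol apart, inside the margin.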